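The ring of atoms in which the bonds change can be read off the reaction as drawn, `Br[C:7]#[N+:6][O-:8].COC(=O)[C:1]#[C:4]C(C)(C)C>>COC(=O)[c:1]1[o:8][n:6][c:7](Br)[c:4]1C(C)(C)C`. The nitrile oxide `[O-:8][N+:6]#[C:7]Br` brings three of its atoms: C7 carries a bromine atom and is joined by a triple bond to N6, and N6, with a formal positive charge, is joined to O8, with a formal negative charge. The alkyne `COC(=O)[C:1]#[C:4]C(C)(C)C` brings the two carbons of its triple bond: C1 carries a methyl ester group, attached through the carbonyl carbon, and C4 carries a tert-butyl group, attached through its quaternary carbon. The product `COC(=O)[c:1]1[o:8][n:6][c:7](Br)[c:4]1C(C)(C)C` is an isoxazole whose ring runs from O8 through N6, C7, C4 and C1 back to O8. As drawn, from left to right, this step is a 1,3-dipolar cycloaddition of a nitrile oxide to an alkyne.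

Two bonds form. C7-C4 joins the bromine-bearing carbon of the nitrile oxide to the alkyne carbon with the tert-butyl group, and O8-C1 joins the oxygen of the nitrile oxide to the alkyne carbon with the ester group. No bond breaks as drawn. The triple bond C7-N6 of the nitrile oxide and the triple bond C4-C1 of the alkyne each end as bonds of the product ring, with the same atoms still linked. N6 and O8 also stay linked, now inside that ring, and the formal charges drawn on them are absent from the product. At the saddle point the five reacting atoms form a ring.

The alkyne has different groups at its two ends, and the orientation drawn places C1, with the ester group, next to O8, and C4, with the tert-butyl group, next to C7. None of the three reacting carbons carries a hydrogen atom. N6 and O8 carry no substituent at all. The carbonyl carbon of the ester stands directly on C1, with its two oxygen atoms one atom removed from the reacting centre; the quaternary carbon stands directly on C4, with its three methyl groups one atom removed. In the product, C4 lies between C1 and C7, so the ring carbon with the tert-butyl group has the ring carbons with the ester group and the bromine atom as its neighbours.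

Energies are electronic, at B3LYP-D3(BJ)/def2-SVP in the gas phase, counted from the complex of the two partners; how far a bond has come means the share made of its change in Wiberg bond order between the path's two ends. 16.5 kcal/mol up to the saddle point, -75.0 kcal/mol from end to end of the path. At the saddle point C7-C4 measures 2.34 Å (bond order 0.24) and O8-C1 measures 2.30 Å (bond order 0.18). 18%: so far, on the mean, the two forming bonds have come at the saddle point; over 118 steps of the class, computed alike, the median is 18%, and the middle eight tenths run from 16% to 20%: this step lies inside that span. Cut in two at their median reaction energy, -76.2 kcal/mol, these steps part so: the more downhill half has its saddle points at a median of 17%, the other half at 19%: in this class the bonds have come less far at the saddle points of the more downhill steps; this step is of the less downhill half. Beside two other classes computed alike, from the most downhill on, each with its median reaction energy and the median of how far the bonds have come at its saddle points: this step's class, 118 steps: -76.2 kcal/mol, 18%; a loss of carbon dioxide from a beta-lactone ([2+2] cycloreversion to an alkene), 142 steps: -14.7 kcal/mol, 59%; a loss of carbon monoxide from a pyrrole-2,3-dione to an imidoylketene, 49 steps: +39.7 kcal/mol, 75%. A next step of this step's class has 2 points to allow for around the class's median: eight of ten or more of its steps keep within that; less far the more downhill that next step is. At the more reliable ωB97M-V/def2-TZVP the median reaction energy for the loss of carbon monoxide from a pyrrole-2,3-dione to an imidoylketene would be about +31 kcal/mol in place of +39.7 kcal/mol.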